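Which bonds change in the step `CCC[C@@:3]1(C)[CH2:5][C:9](=O)[O:7]1>>CCC[C:3](C)=[CH2:5].O=[C:9]=[O:7]`, and what barrier does the step carry? C3 bears a methyl group and a propyl chain, and it carries no hydrogen. Its two remaining bonds go to C5 and O7, and its configuration is drawn, which makes it a stereocentre. C5 is a methylene with two hydrogens, and it is bonded to C3 and to C9. C9 is a carbonyl carbon: it bears a doubly bonded oxygen outside the ring and has single bonds to C5 and O7. O7 is the ring oxygen and bridges C9 and C3. The reactant `CCC[C@@:3]1(C)[CH2:5][C:9](=O)[O:7]1` thus has a four-membered ring of C3, C5, C9 and O7, with the ester group built into that ring. The step drawn here, read from left to right, is a loss of carbon dioxide from a beta-lactone ([2+2] cycloreversion to an alkene). Two ring bonds break: C5-C9, between the methylene and the carbonyl carbon, and C3-O7, between the substituted carbon and the ring oxygen. The ring opens into two separate molecules. C5-C3 rises to a double bond, giving `[CH2:5]=[C:3](C)CCC`, in which C3 bears the methyl group and the propyl chain and C5 is a terminal methylene. C3 is no longer a stereocentre in this alkene. O7-C9 rises to a double bond, giving `O=[C:9]=[O:7]`, in which C9 bears two doubly bonded oxygens, O7 and the former carbonyl oxygen. Both barriers are electronic energies in the gas phase, counted from the reactant at its lowest located minimum, on geometries from B3LYP-D3(BJ)/def2-SVP. This step's barrier reads 33.5 kcal/mol at B3LYP-D3(BJ)/def2-SVP and 38.0 kcal/mol at ωB97M-V/def2-TZVP, a move by +4.5 kcal/mol. That move has a median of +6.4 kcal/mol in its class (166 steps computed alike) and runs from +4.3 kcal/mol to +8.0 kcal/mol in eight of ten: this step lies inside that span. In eight of ten or more of these steps the class's median, added to the barrier at B3LYP-D3(BJ)/def2-SVP, gave the barrier at ωB97M-V/def2-TZVP to within 2.1 kcal/mol: on a next step of the class computed alike allow for that much. Tried on this step: 39.9 kcal/mol expected, 38.0 kcal/mol found at ωB97M-V/def2-TZVP: off by 1.9 kcal/mol, inside the allowance.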